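Which bonds change in the step `C/[N:4]=[CH:9]/[C:2](Cl)=[CH:7]\[O:6][C:5](C)=O>>C[N:4](/[CH:9]=[C:2](/Cl)[CH:7]=[O:6])[C:5](C)=O`, and what barrier does the calculation give for it?

N4-C5 has to be made and O6-C5 has to be broken. As drawn, from left to right, this step is a 1,5-shift of an acyl group from oxygen to nitrogen. The reactant is an imine joined to an enol ester. N4 carries a methyl group and is double-bonded to C9, which bears one hydrogen and is singly bonded to C2. C2 bears a chlorine atom and is double-bonded to C7. C7 bears one hydrogen and is singly bonded to O6, and O6 carries the acetyl carbon C5, which has its own carbonyl oxygen and methyl group. N4 stands four bonds along the chain from O6. In the product, N4 is an amide nitrogen: the new bond N4-C5 gives it the acetyl group, beside its methyl group and C9. N4-C9 drops to a single bond, C9-C2 rises to a double bond, C2-C7 drops to a single bond, and C7-O6 rises to a double bond. C7 is now an aldehyde carbon.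

The geometries come from B3LYP-D3(BJ)/def2-SVP; the barriers, electronic energies in the gas phase, count from the reactant at its lowest located minimum. This step's barrier reads 12.4 kcal/mol at B3LYP-D3(BJ)/def2-SVP and 14.1 kcal/mol at B3LYP-D3(BJ)/def2-TZVP, a move by +1.7 kcal/mol. Its class, 146 steps computed alike, has a median of +2.0 kcal/mol for that change, with eight of ten from +0.8 kcal/mol to +2.7 kcal/mol: this step lies inside that span. For a next step computed alike expect the barrier at B3LYP-D3(BJ)/def2-TZVP within 1.2 kcal/mol of its barrier at B3LYP-D3(BJ)/def2-SVP plus the class's median: eight of ten or more of the counted steps lay inside. Taken as it is, this step's barrier at B3LYP-D3(BJ)/def2-SVP misses the one at B3LYP-D3(BJ)/def2-TZVP by 1.7 kcal/mol; once the median is added the distance is 0.3 kcal/mol (the sum: 14.4 kcal/mol): within the allowance. This step is itself among the 146 steps counted.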